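Start with what sits on the reacting atoms in `CC(C)C[CH2:3][C:8][O:9]C>>CC(C)C/[CH:3]=[CH:8]\[O:9]C`. The carbene carbon C8 carries two groups as drawn: the methoxy group, joined through O9, and the carbon C3. C3 is a methylene carbon: it bears two hydrogens, the named H3 and one unlabelled, and beyond C8 its remaining partner is an isobutyl group. That isobutyl group is joined to C3 through a methylene carbon of its own, and the branch point with its two methyl groups stands one carbon along the chain. O9 bears a methyl group and nothing else. Neither side of the reaction has a ring: the chain is open from the methyl group on oxygen to the end of the isobutyl group. Reactant and product have the same atoms, one molecule going to one molecule, with nothing added and nothing leaving.

As drawn, from left to right, this step is a 1,2-shift of hydrogen in a singlet carbene.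

Now to the bonds. H3 is the atom that moves, and it moves between two neighbouring carbons. H3-C3 breaks and the new bond H3-C8 forms, in the same step. One bond forms and one breaks, and H3 is the atom common to both. C3-C8 rises to a double bond, and it is the one carbon-carbon bond of the chain that changes in the drawing. O9 stays on C8 in the drawing, and the methoxy group comes out attached to a carbon of the new double bond. The product is an enol ether. In it, C8 carries the methoxy group, the former H3 and the double bond to C3. C3 carries the unnamed hydrogen, the isobutyl group and the other end of that double bond. As drawn, the methoxy group and the isobutyl group stand on the same side of the double bond. The isobutyl group and its branch point come through the step with every bond as drawn in the reactant. Two structures are now in hand, and H3 has to pass between C3 and C8 on the way from one to the other. The question left is where on the path from the carbene to the enol ether the saddle point lies.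

How far a bond has come means the share that it has made of its change in Wiberg bond order between the path's two ends; energies are electronic, at B3LYP-D3(BJ)/def2-SVP, in the gas phase, counted from the minimum at the reactant end of the path. This step's barrier is 19.7 kcal/mol and its reaction energy -43.0 kcal/mol. The saddle point in numbers: H3-C8 1.31 Å (bond order 0.48) and H3-C3 1.36 Å (bond order 0.43).

The 74 steps of its class, computed alike, have a median of 48% for how far the two forming and breaking bonds have come at the saddle point, and eight of ten lie between 38% and 52%; here it is 51% on the mean: this step lies at the upper edge of that span, within a point of its end. Up to a reaction energy of -53.6 kcal/mol, their median, these steps make up the more downhill half, with saddle points at a median of 44%; the other half at 51%: in this class the bonds have come less far at the saddle points of the more downhill steps; this step is of the less downhill half. Beside two other classes computed alike, from the most downhill on, each with its median reaction energy and the median of how far the bonds have come at its saddle points: this step's class, 74 steps: -53.6 kcal/mol, 48%; a transfer of two hydrogens from an amine borane to an imine, 53 steps: -19.8 kcal/mol, 38%; a Nazarov cyclisation, 48 steps: -4.2 kcal/mol, 43%. A next step of this step's class has 10 points to allow for around the class's median: eight of ten or more of its steps keep within that; less far the more downhill that next step is.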